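`C[C:2]1(C)[CH:7]=[CH:1][CH:9]=[C:5](c2ncco2)[S:3]1>>C[C:2](C)=[CH:7]/[CH:1]=[CH:9]\[C:5](c1ncco1)=[S:3]`

`CCO[C:5]1=[CH:9][CH:1]=[CH:7][C:2](C)(C)[S:3]1>>CCO[C:5](/[CH:9]=[CH:1]\[CH:7]=[C:2](C)C)=[S:3]`

Each of the two reactions drawn here, read from left to right, is a six-electron ring opening of a 2H-thiopyran, in which the bond from sulfur to the saturated ring carbon breaks, to an open-chain thiocarbonyl compound with a cis middle double bond.

Both reactants share one six-membered ring, running S3, C2, C7, C1, C9, C5 and back to S3. C2 is the saturated ring carbon and carries two methyl groups, while C7, C1 and C9 each carry one hydrogen. The ring holds two double bonds, C7-C1 and C9-C5. In each reaction one bond breaks, S3-C2, and no new bond forms between separate atoms, so the ring opens to a chain. Along that chain, S3-C5 rises to a double bond, C2-C7 rises to a double bond, C7-C1 drops to a single bond, C1-C9 rises to a double bond, and C9-C5 drops to a single bond. The one group that is changed stands on C5, the ring neighbour of S3, next to the breaking bond. In the oxazol-2-yl member it is a five-membered ring holding one oxygen and one nitrogen, bonded to C5 through the carbon between them. In the ethoxy member it is an ethoxy group, bonded to C5 through its oxygen. Each product is an open chain in which C2 keeps its two methyl groups and C5 bears the sulfur as a thiocarbonyl group, along with the changed group.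

Both levels are asked on one set of geometries, optimised at B3LYP-D3(BJ)/def2-SVP; at 1.0 kcal/mol or less a gap counts as too close to call; both members' barriers are counted from the reactant at its lowest located minimum; the numbers compared are electronic energies in the gas phase. The oxazol-2-yl member comes to a barrier of 30.7 kcal/mol at M06-2X/def2-TZVP, the ethoxy member to one of 24.4 kcal/mol; between the two lies a gap of 6.3 kcal/mol, the ethoxy member being the lower. For the oxazol-2-yl member the barrier at ωB97M-V/def2-TZVP is 32.1 kcal/mol, for the ethoxy member it is 25.4 kcal/mol; the ethoxy member's is the lower by 6.7 kcal/mol. Going from M06-2X/def2-TZVP to ωB97M-V/def2-TZVP, the barrier of the oxazol-2-yl member moves by +1.4 kcal/mol, that of the ethoxy member by +1.0 kcal/mol; taken as the ethoxy member's barrier less the oxazol-2-yl member's, the gap is -6.3 kcal/mol at M06-2X/def2-TZVP and -6.7 kcal/mol at ωB97M-V/def2-TZVP, a move of 0.4 kcal/mol. Across 263 counted pairs of 242 reactions in this class, the median size of a barrier's move is 1.2 kcal/mol, that of a gap's move 0.2 kcal/mol; 0.4 kcal/mol or less holds for eight of ten gaps; among the 154 pairs with a called gap at M06-2X/def2-TZVP the order is the same at ωB97M-V/def2-TZVP for 148, the other way round for none and too close to call for 6; this pair is one of those counted. For a further pair of this class, the gap at ωB97M-V/def2-TZVP is usually found within 0.4 kcal/mol of the gap at M06-2X/def2-TZVP; against a gap's 0.2 kcal/mol, a barrier's own median move is 1.2 kcal/mol: twice as much or more; how true either level is lies outside these numbers. This pair's own move of the gap, 0.4 kcal/mol, lies within the 0.4 kcal/mol of eight in ten; the pair's order holds: the ethoxy member has the lower barrier at M06-2X/def2-TZVP and at ωB97M-V/def2-TZVP.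

How often such an estimate holds was counted on some computed cases of the class; for further cases it may hold less often.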